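I start with the groups on the reacting atoms in `F/[CH:2]=[CH:1]/[CH:4]=[CH2:6].N#C[C:3](C#N)=[CH2:5]>>N#C[C:3]1(C#N)[CH2:6][CH:4]=[CH:1][C@H:2](F)[CH2:5]1`. Fluorine sits on C2. C1 stands next to it, and the chain runs on through C4 to C6, a bare methylene end. On the other molecule, two cyano groups sit on C3, and its neighbour C5 is a bare methylene end.

As drawn, from left to right, this step is a Diels-Alder reaction.

Now the bonds. Two bonds form: C6-C3 and C2-C5. C4-C1 rises to a double bond. C6-C4 and C1-C2 each drop to a single bond, and C3-C5 drops to a single bond too. The product holds a ring of six atoms.

What would a forecaster make of this from the structures? The forecaster reasoned that the two cyano groups should make this partner strongly electron-poor. It thought that such an acceptor would bring the barrier down against an unsubstituted case. It expected little help from the fluorine. The forecaster reasoned that trading two pi bonds for two sigma bonds should make the step strongly downhill.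

I commit to the height next. First the convention: what follows is electronic energy at ωB97M-V/def2-TZVP on geometries from B3LYP-D3(BJ)/def2-SVP in the gas phase, with each barrier counted from the separated molecules, wherever nothing else is named. The climb comes out as a barrier that comes to 15.2 kcal/mol in electronic energy above the separated molecules at ωB97M-V/def2-TZVP//B3LYP-D3(BJ)/def2-SVP in the gas phase. The blind forecast of 15.0 kcal/mol for the barrier in electronic energy above the separated molecules at ωB97M-V/def2-TZVP//B3LYP-D3(BJ)/def2-SVP in the gas phase turned out 0.2 kcal/mol too low, which counts as a hit.

I move on one kind of energy at a time. Next I write down a barrier that comes to 16.7 kcal/mol in electronic energy with zero-point energy above the separated molecules at ωB97M-V/def2-TZVP//B3LYP-D3(BJ)/def2-SVP in the gas phase. Then I reach a barrier that comes to 16.0 kcal/mol in enthalpy above the separated molecules at ωB97M-V/def2-TZVP//B3LYP-D3(BJ)/def2-SVP in the gas phase.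

The free energy of activation is the free-energy difference between the transition state and its starting point, the quantity that enters a rate constant. My first such figure is a barrier that comes to 29.2 kcal/mol in free energy (harmonic, 1 atm) above the separated molecules at ωB97M-V/def2-TZVP//B3LYP-D3(BJ)/def2-SVP in the gas phase. Treating the low modes differently brings a barrier that comes to 29.8 kcal/mol in free energy (low modes after Grimme, 1 atm) above the separated molecules at ωB97M-V/def2-TZVP//B3LYP-D3(BJ)/def2-SVP in the gas phase. The standard state is my last switch, and here I note a barrier that comes to 27.3 kcal/mol in free energy (harmonic, 1 M) above the separated molecules at ωB97M-V/def2-TZVP//B3LYP-D3(BJ)/def2-SVP in the gas phase. With both switches made, I land on a barrier that comes to 27.9 kcal/mol in free energy (low modes after Grimme, 1 M) above the separated molecules at ωB97M-V/def2-TZVP//B3LYP-D3(BJ)/def2-SVP in the gas phase.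

Now the zero. The two partners can also sit together in a complex at the reactant end of the path. From there I count a barrier that comes to 17.3 kcal/mol in electronic energy above the complex of the two partners at ωB97M-V/def2-TZVP//B3LYP-D3(BJ)/def2-SVP in the gas phase. The free-energy counterpart is a barrier that comes to 20.1 kcal/mol in free energy (low modes after Grimme, 1 M) above the complex of the two partners at ωB97M-V/def2-TZVP//B3LYP-D3(BJ)/def2-SVP in the gas phase.

How far apart do the two zeros lie? Counted from the complex of the two partners the barrier in electronic energy at B3LYP-D3(BJ)/def2-SVP in the gas phase is 3.3 kcal/mol higher than counted from the separated molecules. Keep basis-set superposition in mind: with a double-zeta basis, partners that sit close use each other's basis functions, so the complex and the saddle point both come out a few kcal/mol too low relative to the separated molecules.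

Last, I ask where the step leads. I get a reaction energy of -39.0 kcal/mol in electronic energy between the minima at the two ends of the path at ωB97M-V/def2-TZVP//B3LYP-D3(BJ)/def2-SVP in the gas phase. I also have a reaction energy of -33.6 kcal/mol in electronic energy between the minima at the two ends of the path at B3LYP-D3(BJ)/def2-SVP in the gas phase. I finish with a reaction energy of -46.7 kcal/mol in electronic energy between the separate, relaxed molecules of the two sides at ωB97M-V/def2-TZVP//B3LYP-D3(BJ)/def2-SVP in the gas phase. The blind forecast of -40.0 kcal/mol for the reaction energy in electronic energy between the separate, relaxed molecules of the two sides at ωB97M-V/def2-TZVP//B3LYP-D3(BJ)/def2-SVP in the gas phase turned out 6.7 kcal/mol too high.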